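`CN(C)C(=O)[CH:8]=[N+:9]=[N-:5].C[C:3]#[C:7]c1ccoc1>>CN(C)C(=O)[C@H:8]1[N:9]=[N:5][C:7](c2ccoc2)=[C:3]1C`

`c1ccc([CH:8]=[N+:9]=[N-:5])cc1.C[C:3]#[C:7]c1ccoc1>>C[C:3]1=[C:7](c2ccoc2)[N:5]=[N:9][C@H:8]1c1ccccc1`

One class holds both reactions shown: taken from left to right as drawn, either one is a 1,3-dipolar cycloaddition of a diazo compound to an alkyne.

The single change between the two drawings stands on C8: the dimethylcarbamoyl member has a dimethylcarbamoyl group there, joined through its carbonyl carbon, and the phenyl member has a phenyl ring, joined through one ring carbon. On the left-hand side of each reaction stand two separate molecules. One is the diazo compound, a chain of C8, N9 and N5 with a plus charge on N9, a minus charge on N5, and one hydrogen on C8 beside the changed group. The other is the alkyne, with a triple bond between C3 and C7, a methyl group on C3 and a furan ring on C7. On the right-hand side of each reaction stands one molecule, built on a five-membered ring of C8, N9, N5, C7 and C3, with no formal charges. Two bonds form, C8-C3 and N5-C7, so the two molecules of the left-hand side end up as one. C8-N9 drops to a single bond, and C3-C7 drops to a double bond. Every atom of the left-hand side stands on the right-hand side as well. The changed group sits directly on an atom whose bonds change, on both sides of the reaction: on the left-hand side on the diazo carbon C8, and on the right-hand side on the ring carbon C8, which has single bonds to N9 and C3.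

Either member's reaction energy is a difference between the separate, relaxed molecules of the two sides: right-hand side less left-hand side; at neither level is a structure relaxed again: reactants and products stand as optimised at B3LYP-D3(BJ)/def2-SVP; the four reaction energies are electronic energies, computed for the gas phase; a difference of 1.0 kcal/mol or less is too close to call; above that, the lower reaction energy is the more negative or less positive one.

The reaction energies at M06-2X/def2-TZVP are -44.9 kcal/mol (the dimethylcarbamoyl member) and -46.5 kcal/mol (the phenyl member); the phenyl member's reaction energy is the lower of the two, by 1.6 kcal/mol.

At ωB97M-V/def2-TZVP the reaction energy of the dimethylcarbamoyl member is -50.6 kcal/mol and that of the phenyl member -53.0 kcal/mol: the phenyl member is lower in reaction energy by 2.4 kcal/mol.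

Run the phenyl member's reaction forwards and the dimethylcarbamoyl member's backwards, on paper: the energy of that exchange is the phenyl member's reaction energy less the dimethylcarbamoyl member's.

The dimethylcarbamoyl member's reaction energy shifts by -5.7 kcal/mol between M06-2X/def2-TZVP and ωB97M-V/def2-TZVP; the phenyl member's shifts by -6.5 kcal/mol; the difference was -1.6 kcal/mol and becomes -2.4 kcal/mol: a change of 0.8 kcal/mol.

For 566 counted pairs from 491 reactions of the class, this change of level shifts a reaction energy by 5.2 kcal/mol and the difference within a pair by 0.4 kcal/mol, median sizes; in eight pairs out of ten the difference changes by at most 0.7 kcal/mol; a lower member is named at M06-2X/def2-TZVP in 446 pairs; at ωB97M-V/def2-TZVP that member stays lower in 436, gives way in none, and the call is too close in 10; the pairs counted for the class include this pair.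

For one more pair from the class, carry the difference at M06-2X/def2-TZVP over unchanged; eight times out of ten the difference at ωB97M-V/def2-TZVP lies within 0.7 kcal/mol of that; the lower member stays the lower in 436 of 446 pairs that can be ranked; single reaction energies are shifted at least twice as much, 5.2 kcal/mol against 0.4 kcal/mol in the median; whether either level is right in itself, these counts do not say.

This pair's own difference changes by 0.8 kcal/mol between the two settings, outside the rule's 0.7 kcal/mol; the ranking is the same both times: the phenyl member lies lower at M06-2X/def2-TZVP and at ωB97M-V/def2-TZVP.

How often such an estimate holds was counted on some computed cases of the class; for further cases it may hold less often.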